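Let us put the step on the board and start where the forecaster started. It had the structures, the bonds that change, the level and the medium, and it had no number from the calculation: no energy, no length, no bond order. Here is what it had in front of it: `CN(C)C(=O)[C@@]1(C)C[C@@H:4]2[CH:8]=[CH:2][C@H:7]1[C:6](=O)[O:5]2>>O=[C:6]=[O:5].CN(C)C(=O)[C@@]1(C)C[CH:4]=[CH:8][CH:2]=[CH:7]1`. The step drawn here, read from left to right, is a retro-Diels-Alder loss of carbon dioxide from the bicyclic adduct of a 2-pyrone and an alkene.

Let us read the left side atom by atom. The carbocycle has six ring atoms. Going round it we pass the quaternary carbon, which bears a methyl group and the dimethylamide group, then a methylene, then C4, C8, C2 and C7, and C7 is bonded back to the quaternary carbon. C8 and C2 share the one ring double bond. A lactone bridge spans the ring: O5 is bonded to C4, C6 is bonded to C7, and C6 carries the carbonyl oxygen and is joined to O5.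

On the right we find carbon dioxide and a ring that carries two double bonds. Two bonds break, C7-C6 and C4-O5. C6 and O5 leave with the carbonyl oxygen, so O5-C6 rises to a double bond. In the ring, C2-C8 drops to a single bond, and C7-C2 and C8-C4 each rise to a double bond.

From these structures alone, how high and how stretched should the saddle point be? The forecaster reasoned that the cost should lie in stretching two bonds before the new pi bonds of the diene and of carbon dioxide are built. The forecaster expected nothing unusual from the groups on the quaternary carbon, and it thought they would not conjugate with the developing diene. The forecaster judged the carbon-oxygen bond the weaker and more polar one, and it thought the carbon-carbon bond next to the quaternary carbon would partly compensate. The forecaster pictured both bonds stretched but short of full separation. The forecaster concluded that the transition state would be central, neither reactant-like nor product-like.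

Now the board gets its numbers. The level is ωB97M-V/def2-TZVP//B3LYP-D3(BJ)/def2-SVP in the gas phase and the energies are given in electronic energy, unless something else is named; a barrier is counted from the minimum at the reactant end of the path. For the climb, the calculation gives a 37.3 kcal/mol barrier in electronic energy above the minimum at the reactant end of the path at ωB97M-V/def2-TZVP//B3LYP-D3(BJ)/def2-SVP in the gas phase. The blind forecast of 34.0 kcal/mol for the barrier in electronic energy above the minimum at the reactant end of the path at ωB97M-V/def2-TZVP//B3LYP-D3(BJ)/def2-SVP in the gas phase lies 3.3 kcal/mol under the calculated value. Over the whole step we then have a -7.7 kcal/mol reaction energy in electronic energy between the minima at the two ends of the path at ωB97M-V/def2-TZVP//B3LYP-D3(BJ)/def2-SVP in the gas phase.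

Back to the geometry, and to the carbon-carbon bond. The optimised structures have C7-C6 measuring 1.53 Å at the reactant end of the path and C7-C6 measuring 1.76 Å at the transition state. The forecast of 2.25 Å for C7-C6 is 0.49 Å longer than the calculated value.

The carbon-oxygen bond is next. Here the same two points of the path have C4-O5 measuring 1.46 Å at the reactant end of the path and C4-O5 measuring 2.23 Å at the transition state. The forecast of 2.10 Å for C4-O5 is 0.13 Å shorter than the calculated value and counts as a hit.

We turn to bond orders and charges. By bond order is meant the Wiberg bond order in the IAO basis, by charge the IAO charge, at B3LYP-D3(BJ)/def2-SVP. The bond order of C7-C6 at the transition state, 0.61, is larger than that of C4-O5, 0.25. Around the ring, the transition state has a bond order of 1.25 for C7-C2 at the transition state, a bond order of 1.42 for C8-C4 and a bond order of 1.46 for C2-C8. On the leaving side stands a bond order of 1.53 for O5-C6.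

Two atoms of that leaving unit deserve a place on the board, each at two points of the path. We write down -0.33 e on O5 at the reactant end of the path and -0.44 e on O5 at the transition state. Beside them go 0.51 e on C6 at the reactant end of the path and 0.53 e on C6 at the transition state.

How far has each breaking bond come? C7-C6 has made 35% of its change in bond order, and C4-O5 has made 72% of its change in bond order. On average the two breaking bonds stand at 53% of their change in bond order. The blind forecast that the transition state would be central holds: the transition state is central.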